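In `c1cc([Se:5]c2ccncc2)ccn1.FC(F)(F)[C:3](=[O:2])[O:6][OH:7]>>c1cc([Se:5](c2ccncc2)=[O:7])ccn1.FC(F)(F)[C:3]([OH:2])=[O:6]` the bonds to be made are Se5-O7 and H7-O2, and the bonds to be broken are O7-H7 and O7-O6. As drawn, from left to right, this step is an oxidation of a selenide to the selenoxide by a peracid.

Two molecules stand on the left. The selenide `c1cc([Se:5]c2ccncc2)ccn1` has Se5 bonded to two carbons, one from each of two six-membered pyridine rings, and each ring carries Se5 at the carbon opposite its ring nitrogen. The peracid `[O:2]=[C:3]([O:6][OH:7])C(F)(F)F` is trifluoroperacetic acid: C3 bears a trifluoromethyl group, a double bond to O2 and a single bond to O6, and O6 is joined through the peroxide link to O7, which carries H7. Two molecules stand on the right as well. In the selenoxide `[O:7]=[Se:5](c1ccncc1)c1ccncc1`, Se5 has three neighbours, the two ring carbons and O7, and O7 is drawn with a double bond to Se5. In trifluoroacetic acid `[O:6]=[C:3]([OH:2])C(F)(F)F`, C3 carries O6 as its carbonyl oxygen and O2 as its hydroxyl oxygen, with the former H7 on O2.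

O7 passes from O6 to Se5, and H7 passes from O7 to O2. Se5 has no oxygen on the left side, and O7 is its sole oxygen on the right. At C3 the two oxygens exchange roles as drawn: C3-O2 drops to a single bond and O6-C3 rises to a double bond. O6, which bridges C3 and O7 on the left, has C3 as its sole neighbour on the right. All four molecules are drawn without formal charges, the selenoxide included.

The geometries come from B3LYP-D3(BJ)/def2-SVP and stay the same at both levels; reaction energies are differences between the separate, relaxed molecules of the two sides; the energies are electronic, in the gas phase. For this step the calculation gives a reaction energy of -25.3 kcal/mol at B3LYP/def2-SVP and of -26.4 kcal/mol at B3LYP-D3(BJ)/def2-SVP; that is a shift of -1.1 kcal/mol. For this class (47 counted steps), the median shift is -1.1 kcal/mol and eight of ten fall between -1.8 kcal/mol and -0.9 kcal/mol; this step is among those counted and lies inside that span. As to a further step of the class, the estimate of the reaction energy at B3LYP-D3(BJ)/def2-SVP is the value at B3LYP/def2-SVP less 1.1 kcal/mol, with a margin of 0.7 kcal/mol, as far as that span reaches from the median; what the margin covers is the shift's spread among the counted steps, not the error of either level; a margin of more than half the median (0.7 kcal/mol on 1.1 kcal/mol) leaves the sign of the shift settled in eight cases of ten and its size open between -1.8 kcal/mol and -0.9 kcal/mol: what carries over is which way, not how far. Worked on this step, -25.3 kcal/mol less 1.1 kcal/mol makes -26.4 kcal/mol: the value at B3LYP-D3(BJ)/def2-SVP, to the tenth; without the median shift the two values lie 1.1 kcal/mol apart.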